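The 4-methoxyphenyl member: `COc1ccc([N:1]2[CH2:8][C:5]2(C#N)C#N)cc1>>COc1ccc([N+:1](=[CH2:8])[C-:5](C#N)C#N)cc1`. The 4-pyridyl member: `N#C[C:5]1(C#N)[CH2:8][N:1]1c1ccncc1>>N#C[C-:5](C#N)[N+:1](c1ccncc1)=[CH2:8]`.

Read from left to right, both reactions drawn here are of one class: each is a ring opening of an aziridine to an azomethine ylide.

In both reactions the reactant is an aziridine, a three-membered ring of one nitrogen and two carbons. The ring atoms carry the same labels in both: N1 is the nitrogen, C8 is a methylene carbon with two hydrogens, and C5 is a ring carbon bearing two cyano groups. The one bond that breaks as drawn is C5-C8, the carbon-carbon bond of the ring, and no bond forms between atoms that were unbonded. N1-C8 rises to a double bond. The ring bond from the nitrogen to the dicyano carbon remains in place, and both cyano groups remain on C5.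

The one group that is changed is the aromatic ring on N1. In the 4-methoxyphenyl member it is a benzene ring with a methoxy group para to N1; in the 4-pyridyl member it is a pyridine ring joined through the carbon para to its ring nitrogen. This group is bonded directly to N1, and N1 is next to both atoms of the breaking bond. The methoxy group and the pyridine nitrogen sit at the para position of that ring, away from the reacting atoms.

Each product is an open-chain azomethine ylide: N1 carries a formal positive charge, a double bond to C8 and the aromatic ring, and C5 carries a formal negative charge and the two cyano groups.

For either member a barrier is the height above the reactant at its lowest located minimum; each structure is the one optimised in the gas phase, with the solvent model added by a single-point calculation; two barriers that lie 1.0 kcal/mol or less apart count as too close to call; the kind of energy and the level stay the same throughout: electronic energy, at B3LYP-D3(BJ)/def2-SVP. In the gas phase the barrier is 23.8 kcal/mol for the 4-methoxyphenyl member and 25.2 kcal/mol for the 4-pyridyl member; the 4-methoxyphenyl member's is the lower by 1.4 kcal/mol. In a conductor-like polarizable continuum model of acetonitrile, the 4-methoxyphenyl member has a barrier of 21.9 kcal/mol and the 4-pyridyl member one of 23.1 kcal/mol; between the two lies a gap of 1.2 kcal/mol, the 4-methoxyphenyl member being the lower. With the change of medium the 4-methoxyphenyl member's barrier moves by -1.9 kcal/mol and the 4-pyridyl member's by -2.1 kcal/mol; with its sign, as the 4-pyridyl member's barrier less the 4-methoxyphenyl member's, the gap reads +1.4 kcal/mol and then +1.2 kcal/mol: a move of 0.2 kcal/mol. Across 90 counted pairs of 50 reactions in this class, the same change of medium moves a barrier by 2.1 kcal/mol in the median and a pair's gap by 0.2 kcal/mol, sizes without sign; eight of ten gaps move by 0.4 kcal/mol or less; among the 16 pairs with a called gap in the gas phase the order is the same in the conductor-like model of acetonitrile for 14, the other way round for none and too close to call for 2; the count takes in this pair too. When a further pair of the class is taken up, the gap in the gas phase carries over to the conductor-like model of acetonitrile as it is, within 0.4 kcal/mol in eight cases of ten; a barrier by itself moves by 2.1 kcal/mol in the median, at least twice as far as a gap (0.2 kcal/mol); these numbers are on the change of medium alone, not on how true the continuum model is. This pair's gap moves by 0.2 kcal/mol, within the allowance of 0.4 kcal/mol; the pair's order holds: the 4-methoxyphenyl member has the lower barrier in the gas phase and in the conductor-like model of acetonitrile.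

How often such an estimate holds was counted on some computed cases of the class; for further cases it may hold less often.

Outside that comparison, on the same geometries, the more reliable ωB97M-V/def2-TZVP gives gas-phase barriers of 31.7 kcal/mol for the 4-methoxyphenyl member and 33.5 kcal/mol for the 4-pyridyl member.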